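`C[C:7]#[N+:1][O-:9].COC[C:4](C(=O)OC)=[CH2:5]>>COC[C@@:4]1(C(=O)OC)[O:9][N:1]=[C:7](C)[CH2:5]1`

`[CH:7]#[N+:1][O-:9].COC[C:4](C(=O)OC)=[CH2:5]>>COC[C@@:4]1(C(=O)OC)[O:9][N:1]=[CH:7][CH2:5]1`

Taken from left to right as drawn, the one reaction is a 1,3-dipolar cycloaddition of a nitrile oxide to an alkene and so is the other.

The one change between the two reactions is the group on C7: a methyl group in the methyl member, a hydrogen atom in the hydrogen member. On the left-hand side of each reaction stand two molecules. One is a nitrile oxide, the chain C7, N1, O9, with a triple bond between C7 and N1, a positive formal charge on N1 and a negative formal charge on O9. The other is an alkene with a double bond between C5 and C4; C5 is a terminal methylene carbon, and C4 carries a methoxymethyl group and an ester group. On the right-hand side stands one neutral molecule with a ring of five atoms, running O9, N1, C7, C5, C4. C7-C5 forms, and O9-C4 forms. C7-N1 drops to a double bond, and C5-C4 drops to a single bond. No pair of atoms bonded on the left-hand side is unbonded on the right-hand side. C4 is now a stereocentre, drawn as one configuration. The changed group sits directly on C7, an atom whose bonds change, on both sides; on the right-hand side it is a substituent of the ring, with C5 and N1 as the ring neighbours of its carbon.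

At neither level is a structure relaxed again: reactants and products stand as optimised at B3LYP-D3(BJ)/def2-SVP; gas phase and electronic energy are common to the four reaction energies; for both members the reaction energy is taken between the separate, relaxed molecules of the two sides, right-hand side less left-hand side; lower means further towards the negative; at 1.0 kcal/mol or less apart, two reaction energies are too close to call.

The methyl member has a reaction energy of -43.6 kcal/mol at M06-2X/def2-TZVP, the hydrogen member one of -44.7 kcal/mol; the difference comes to 1.1 kcal/mol, and the lower value belongs to the hydrogen member.

The reaction energies at ωB97M-V/def2-TZVP are -48.6 kcal/mol (the methyl member) and -48.6 kcal/mol (the hydrogen member): to the tenth the two values agree, too close to call.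

Run the hydrogen member's reaction forwards and the methyl member's backwards, on paper: the energy of that exchange is the hydrogen member's reaction energy less the methyl member's.

From M06-2X/def2-TZVP to ωB97M-V/def2-TZVP, -5.0 kcal/mol is the shift of the methyl member's reaction energy and -3.9 kcal/mol that of the hydrogen member's: the difference goes from -1.1 kcal/mol to 0.0 kcal/mol, a change of 1.1 kcal/mol.

The count for this class covers 865 pairs built from 961 reactions: 0.3 kcal/mol is the median size of a difference's change, 4.3 kcal/mol that of a reaction energy's shift; in eight pairs out of ten the change is 0.7 kcal/mol or less; of 595 pairs with a lower member at M06-2X/def2-TZVP, that member is still the lower at ωB97M-V/def2-TZVP in 561, the other one in none, and the call is too close in 34; this pair is part of that count.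

If the pair is a new one of this class, no correction is applied: the difference at M06-2X/def2-TZVP is taken over at ωB97M-V/def2-TZVP, and eight times out of ten that misses by 0.7 kcal/mol or less; in 561 of the 595 ranked pairs the lower member stays the same; single reaction energies are shifted at least twice as much, 4.3 kcal/mol against 0.3 kcal/mol in the median; whether either level is right in itself, these counts do not say.

Carried over unchanged, this pair's difference would be off by 1.1 kcal/mol, outside the 0.7 kcal/mol allowed; and a ranking is possible at M06-2X/def2-TZVP (the hydrogen member lower) but not at ωB97M-V/def2-TZVP.

How often such an estimate holds was counted on some computed cases of the class; for further cases it may hold less often.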